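Question: which numbers may be quoted as the barrier when `ClC1=CCC=C1` adds `[CH2:6]=[CH2:9]` to give `ClC1=C[C@H]2CC[C@@H]1C2`, and what does each one stand for?

Read the structures as drawn. The ring of `Cl[C:5]1=[CH:7]C[CH:8]=[CH:4]1` has five atoms. C5 bears the chlorine and is bonded to C7 and to C4. C7 and C8 each bear a hydrogen and are both joined to the unlabelled methylene group of the ring. C6 and C9 are the two methylene ends of `[CH2:6]=[CH2:9]`. C7-C6 forms and C8-C9 forms. C7-C5, C4-C8 and C6-C9 each drop to a single bond, while C5-C4 rises to a double bond. At the transition state the reacting atoms make a ring of six atoms.

The forecaster reasoned that the ring keeps the diene ready to bond at both ends, so that no conformational price would be paid on the way up. The forecaster thought that chlorine on an inner carbon should leave the barrier close to that of the unsubstituted ring. It reasoned that an unsubstituted alkene offers no help, so that the cost of distorting both molecules would set the height. For the reaction energy the forecaster expected a strongly favourable trade of two pi bonds for two sigma bonds, which the bridged skeleton should offset in part.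

A convention comes before any energy: the level is ωB97M-V/def2-TZVP//B3LYP-D3(BJ)/def2-SVP in the gas phase and the energies are given in electronic energy, unless something else is named; a barrier is counted from the separated molecules. The saddle point then stands as a 17.6 kcal/mol barrier in electronic energy above the separated molecules at ωB97M-V/def2-TZVP//B3LYP-D3(BJ)/def2-SVP in the gas phase. On that height, the blind forecast of 20.5 kcal/mol for the barrier in electronic energy above the separated molecules at ωB97M-V/def2-TZVP//B3LYP-D3(BJ)/def2-SVP in the gas phase lies 2.9 kcal/mol over the calculated value. The blind forecast of -38.0 kcal/mol for the reaction energy in electronic energy between the separate, relaxed molecules of the two sides at ωB97M-V/def2-TZVP//B3LYP-D3(BJ)/def2-SVP in the gas phase lies 5.9 kcal/mol under the calculated value.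

Now the kind of energy. Vibrations at rest come in next: going from electronic energy to electronic energy with zero-point energy at B3LYP-D3(BJ)/def2-SVP in the gas phase raises the barrier, counted from the separated molecules, by 2.5 kcal/mol. The enthalpy of activation is the difference in heat content between the saddle point and the starting molecules, thermal terms included. Its value here is an 18.9 kcal/mol barrier in enthalpy above the separated molecules at ωB97M-V/def2-TZVP//B3LYP-D3(BJ)/def2-SVP in the gas phase. With the harmonic free energy, going from electronic energy to free energy (harmonic, 1 atm) at B3LYP-D3(BJ)/def2-SVP in the gas phase raises the barrier, counted from the separated molecules, by 13.9 kcal/mol. Treating the low modes after Grimme yields a 31.5 kcal/mol barrier in free energy (low modes after Grimme, 1 atm) above the separated molecules at ωB97M-V/def2-TZVP//B3LYP-D3(BJ)/def2-SVP in the gas phase. Changing the standard state leaves a 29.6 kcal/mol barrier in free energy (harmonic, 1 M) above the separated molecules at ωB97M-V/def2-TZVP//B3LYP-D3(BJ)/def2-SVP in the gas phase.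

Next the level of theory: keeping the structures of the saddle point and of the minima on both sides as B3LYP-D3(BJ)/def2-SVP gave them, the barrier in electronic energy above the separated molecules in the gas phase is 12.4 kcal/mol at B3LYP-D3(BJ)/def2-SVP, 11.8 kcal/mol at B3LYP-D3(BJ)/6-31G(d), 13.5 kcal/mol at M06-2X/6-31G(d), 12.2 kcal/mol at PBE0-D3(BJ)/def2-TZVP and 17.6 kcal/mol at ωB97M-V/def2-TZVP. Against the geometry's own level, going from B3LYP-D3(BJ)/def2-SVP to M06-2X/6-31G(d)//B3LYP-D3(BJ)/def2-SVP, in electronic energy in the gas phase, raises the barrier, counted from the separated molecules, by 1.1 kcal/mol.

The medium closes the answer. For acetonitrile, going from the gas phase to the SMD (solvation model based on density) continuum model of acetonitrile at B3LYP-D3(BJ)/def2-SVP, in electronic energy, moves the barrier, counted from the separated molecules, by 0.7 kcal/mol, which counts as about the same. For toluene, going from the gas phase to the SMD (solvation model based on density) continuum model of toluene at B3LYP-D3(BJ)/def2-SVP, in electronic energy, moves the barrier, counted from the separated molecules, by 0.5 kcal/mol, which counts as about the same.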